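The bonds to be made and broken are read off the labelled step `[H]/N=[C:5](/[CH:2]=[C:9](\C)C(=C)C)[CH2:1][NH2:3]>>[NH:3]=[CH2:1].C=C(C)[CH:9](C)[CH:2]=[C:5]=N`. A carbon-hydrogen bond forms, a carbon-carbon bond breaks, a hydrogen-nitrogen bond breaks, a carbon-carbon single bond becomes a double bond, a carbon-nitrogen single bond becomes a double bond and a carbon-carbon double bond becomes a single bond: this step and the other members of its class, steps that start from one molecule, taken from two public data sets and computed anew, share this pattern of bonds. The sorting looks at the changing bonds and at which of them share an atom, at nothing beyond in the molecule; the members hold up to 10 non-hydrogen atoms.

The reactant is one open-chain molecule built around the imine carbon C5. This atom carries a double bond to an imine nitrogen with its own hydrogen, a single bond to the methylene carbon C1 and a single bond to the vinylic carbon C2. C1 holds two hydrogens and the primary amino nitrogen N3, and H3 is one of the two hydrogens on N3. C2 bears one hydrogen and a double bond to C9, and C9 carries a methyl group and an isopropenyl group. N3-H3 breaks and C9-H3 forms, and H3 changes its partner from N3 to C9. C1-C5 breaks, and the molecule separates into two products. C1-N3 rises to a double bond, C5-C2 rises to a double bond, and C9-C2 drops to a single bond. At the saddle point the reacting atoms form a ring of six atoms: H3, N3, C1, C5, C2 and C9. One product consists of C1 and N3, with two hydrogens on C1 and one on N3. In the other, C5 stands between two double bonds, one to C2 and one to its imine nitrogen, and C9 is a saturated carbon bearing the former H3, the methyl group, the isopropenyl group and C2.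

The two barriers told here count from the minimum at the reactant end of the path; in this class one molecule passes through the saddle point; all at B3LYP-D3(BJ)/def2-SVP in the gas phase, the geometries and harmonic frequencies too. The zero-point energy is the vibrational energy left at absolute zero; the saddle point's share less the starting point's is added to the electronic barrier. This step's barrier goes from 58.5 kcal/mol in electronic energy to 52.5 kcal/mol with zero-point energy: by -6.0 kcal/mol. -4.6 kcal/mol is the median correction over 44 of the class's steps, and -5.4 kcal/mol to -3.5 kcal/mol holds four in five of them; the step told here lies under that range. With 4.6 kcal/mol taken off, the electronic barrier met the barrier with zero-point energy within 1.1 kcal/mol in at least four of five counted steps; the same serves for a further step of the class. 58.5 kcal/mol less 4.6 kcal/mol leaves 53.9 kcal/mol; computed: 52.5 kcal/mol; the gap, 1.4 kcal/mol, lies outside the margin.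

How often such an estimate holds was counted on some computed cases of the class; for further cases it may hold less often.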